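We put the reaction on the board: `N#Cc1ccc([N:4]=[N+:8]=[N-:1])cc1.CS(=O)(=O)[C:2](C)=[CH2:3]>>CS(=O)(=O)[C@:2]1(C)[N:4](c2ccc(C#N)cc2)[N:8]=[N:1][CH2:3]1`. N4 carries a benzene ring with a cyano group at the para position, N8 sits in the middle of the azide, and N1 is its bare far end. On the other partner, C2 carries a methyl group and the methylsulfonyl group, while C3 is a plain methylene end. Two bonds must form, N4-C2 and N1-C3, and the C2-C3 and N4-N8 double bonds each drop to a single bond. As drawn, from left to right, this step is a 1,3-dipolar cycloaddition of an azide to an alkene.

The forecaster reasoned that the cyano group would make the azide a worse nucleophile. It thought that the sulfonyl group would partly compensate by activating the alkene. The forecaster argued that the two groups on C2 would push the barrier up. For the reaction energy, the forecaster reasoned that trading two pi bonds for two sigma bonds should release a great deal. It expected the quaternary ring carbon to temper that gain.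

Unless something else is named, barriers are counted from the separated molecules and given in electronic energy, in the gas phase, at ωB97M-V/def2-TZVP//B3LYP-D3(BJ)/def2-SVP. The calculation gives a barrier that comes to 18.0 kcal/mol in electronic energy above the separated molecules at ωB97M-V/def2-TZVP//B3LYP-D3(BJ)/def2-SVP in the gas phase. The blind forecast of 27.0 kcal/mol for the barrier in electronic energy above the separated molecules at ωB97M-V/def2-TZVP//B3LYP-D3(BJ)/def2-SVP in the gas phase proved 9.0 kcal/mol too high.

Now we walk through the kinds of energy on this one saddle point. Zero-point energy comes in first, and we write a barrier that comes to 18.9 kcal/mol in electronic energy with zero-point energy above the separated molecules at ωB97M-V/def2-TZVP//B3LYP-D3(BJ)/def2-SVP in the gas phase. Enthalpy brings us to a barrier that comes to 18.4 kcal/mol in enthalpy above the separated molecules at ωB97M-V/def2-TZVP//B3LYP-D3(BJ)/def2-SVP in the gas phase. With free energy we reach a barrier that comes to 32.3 kcal/mol in free energy (harmonic, 1 atm) above the separated molecules at ωB97M-V/def2-TZVP//B3LYP-D3(BJ)/def2-SVP in the gas phase. The treatment of low modes after Grimme gives each vibration an entropy between that of a harmonic oscillator and that of a free rotor, closer to the rotor the softer the vibration, while zero-point energy and enthalpy stay harmonic. That treatment leaves us with a barrier that comes to 33.3 kcal/mol in free energy (low modes after Grimme, 1 atm) above the separated molecules at ωB97M-V/def2-TZVP//B3LYP-D3(BJ)/def2-SVP in the gas phase. A different standard state gives a barrier that comes to 30.4 kcal/mol in free energy (harmonic, 1 M) above the separated molecules at ωB97M-V/def2-TZVP//B3LYP-D3(BJ)/def2-SVP in the gas phase. Both choices in place, we write a barrier that comes to 31.4 kcal/mol in free energy (low modes after Grimme, 1 M) above the separated molecules at ωB97M-V/def2-TZVP//B3LYP-D3(BJ)/def2-SVP in the gas phase.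

Next we keep the geometries and vary the level. With the saddle point and the minima on both sides kept as optimised at B3LYP-D3(BJ)/def2-SVP, the barrier in electronic energy above the separated molecules in the gas phase comes to 9.7 kcal/mol at B3LYP-D3(BJ)/def2-SVP, 21.1 kcal/mol at M06-2X/def2-TZVP, 21.5 kcal/mol at ωB97X-D/def2-TZVP and 18.0 kcal/mol at ωB97M-V/def2-TZVP. We take the shifts one at a time. With B3LYP-D3(BJ)/def2-SVP as the reference, M06-2X/def2-TZVP//B3LYP-D3(BJ)/def2-SVP gives a barrier, counted from the separated molecules, that is 11.4 kcal/mol higher, in electronic energy in the gas phase. Likewise, with B3LYP-D3(BJ)/def2-SVP as the reference, ωB97X-D/def2-TZVP//B3LYP-D3(BJ)/def2-SVP gives a barrier, counted from the separated molecules, that is 11.8 kcal/mol higher, in electronic energy in the gas phase.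

Last come the continuum solvent models, and we begin with one solvent under two models. Going from the gas phase to a conductor-like polarizable continuum model of acetonitrile at B3LYP-D3(BJ)/def2-SVP, in electronic energy, raises the barrier, counted from the separated molecules, by 2.2 kcal/mol. Going from the gas phase to the SMD (solvation model based on density) continuum model of acetonitrile at B3LYP-D3(BJ)/def2-SVP, in electronic energy, moves the barrier, counted from the separated molecules, by 0.6 kcal/mol: the two values count as about the same. Then we take the other solvent under the same two models. Going from the gas phase to a conductor-like polarizable continuum model of toluene at B3LYP-D3(BJ)/def2-SVP, in electronic energy, raises the barrier, counted from the separated molecules, by 1.3 kcal/mol. Going from the gas phase to the SMD (solvation model based on density) continuum model of toluene at B3LYP-D3(BJ)/def2-SVP, in electronic energy, moves the barrier, counted from the separated molecules, by 0.3 kcal/mol: the two values count as about the same.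

Now we ask where the step leads. The step closes with a reaction energy of -14.9 kcal/mol in electronic energy between the minima at the two ends of the path at B3LYP-D3(BJ)/def2-SVP in the gas phase. The calculation has a reaction energy of -18.9 kcal/mol in electronic energy between the minima at the two ends of the path at ωB97M-V/def2-TZVP//B3LYP-D3(BJ)/def2-SVP in the gas phase. It also has a reaction energy of -30.1 kcal/mol in electronic energy between the separate, relaxed molecules of the two sides at ωB97M-V/def2-TZVP//B3LYP-D3(BJ)/def2-SVP in the gas phase. The blind forecast of -26.0 kcal/mol for the reaction energy in electronic energy between the separate, relaxed molecules of the two sides at ωB97M-V/def2-TZVP//B3LYP-D3(BJ)/def2-SVP in the gas phase proved 4.1 kcal/mol too high.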